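Let us take this case slowly, and begin with what the forecaster could see and what was hidden. Visible were the two drawn structures, the list of bonds that change, the level and the medium. Hidden was every number of the calculation. Here is the whole step with its labels: `[H]/N=[C:4](\[C:6](C)=[CH:5]/N)[CH2:1]C>>C[C:6](=[C:4]=N)[CH:5](N)[CH2:1]C`.

What do you read off the drawing yourself? In the reactant `[H]/N=[C:4]([CH2:1]C)\[C:6](C)=[CH:5]/N` the methylene carbon C1 of the ethyl group is bonded to the imine carbon C4. In the product `C[CH2:1][CH:5](N)[C:6](C)=[C:4]=N` that same carbon is bonded to C5, the carbon that carries the amino group. So C1-C4 breaks and C1-C5 forms. C6, which bears a methyl group, is bonded to both C4 and C5. The four reacting atoms C1, C4, C6 and C5 make up a ring of four at the transition state.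

How did the forecaster reason from there? The forecaster pictured the ethyl carbon bridging the two termini, partly bonded to both. It reasoned that an alkyl carbon has no lone pair and no pi system to spread the bridging electrons. The barrier was therefore expected to stand above the range of ordinary pericyclic steps. The forecaster thought the amino group and the methyl group would change this only slightly. The forecaster argued that the product gives up the conjugated arrangement for a cumulated one, and that this should push the transition state toward the product side. For the geometry it expected both partial bonds to be long, and it expected the breaking bond to be the longer of the two.

Now the calculation, geometry before energy. What does the saddle point look like? The calculation gives C1-C5 at 2.28 Å and C1-C4 at 2.00 Å at the transition state. To speak of bond orders you need a convention: bond orders are Wiberg bond orders in the IAO basis and charges are IAO charges, at B3LYP-D3(BJ)/def2-SVP on the data set's geometries. With that in hand, the calculation gives a bond order of 0.31 for C1-C5 at the transition state and a bond order of 0.49 for C1-C4. The other two bonds of the ring show a bond order of 1.54 for C4-C6 and a bond order of 1.07 for C6-C5. On how far the two main bonds have changed: on average the two forming and breaking bonds stand at 40% of their change in bond order. The migrating carbon appears as C1 with a charge of -0.35 e.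

How high is the saddle point? A convention comes in here as well: what follows is electronic energy at B3LYP-D3/TZVP in the gas phase wherever nothing else is named, with each barrier counted from the reactant as the data set optimised it on its own. The RGD1 data set gives the energies, at B3LYP-D3/TZVP; ours, on the set's geometries, are the bond orders and charges, at B3LYP-D3(BJ)/def2-SVP; the set assigned the saddle point to this reaction with a trained classifier, and it reports no path followed from it at a DFT level. The calculation gives a 97.1 kcal/mol barrier in electronic energy at B3LYP-D3/TZVP in the gas phase (above the reactant as the data set optimised it on its own). Between the two sides it gives a reaction energy in electronic energy at B3LYP-D3/TZVP in the gas phase (between the molecules of the two sides, each as the data set optimised it on its own) that comes to 21.3 kcal/mol. For the way back it gives a 75.9 kcal/mol reverse barrier in electronic energy at B3LYP-D3/TZVP in the gas phase (above the product as the data set optimised it on its own).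

That leaves the verdicts, item by item. On the barrier: the blind forecast of 58.0 kcal/mol for the barrier in electronic energy at B3LYP-D3/TZVP in the gas phase (above the reactant as the data set optimised it on its own) was 39.1 kcal/mol too low. On the forming bond: the blind forecast of 2.15 Å for C1-C5 at the transition state was 0.13 Å too short, which counts as a hit. On the breaking bond: the forecast of 2.25 Å for C1-C4 was 0.25 Å too long. On the position of the saddle point: the blind forecast that the transition state would be late does not hold: this is a central transition state.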